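Study note on one step: `c1cc(COc2c([c:7](c([N+]([O-])=O)c(c2F)F)[O-:8])F)ccc1-c1ccccc1.C[CH2:1][Br:3]>>c1cc(ccc1COc1c(F)[c:7]([O:8][CH2:1]C)c(c(F)c1F)[N+]([O-])=O)-c1ccccc1.[Br-:3]`.

The forecaster pictured a single backside attack by O8 on C1 with bromide leaving. The drawing shows an SN2 attack on an alkyl halide by an aryloxide. O8 is bonded to C7 and carries the negative charge, and C1 is the methylene carbon that holds Br3. O8-C1 forms and C1-Br3 breaks.

The forecaster reasoned that O8 would be an unusually poor nucleophile for an oxygen anion. It expected the charge to spread into the ring and onto the nitro group. It thought the three ring fluorines would pull further density away. The forecaster judged this anion about as stabilised as bromide, so it should gain little driving force. The forecaster argued that oxygen centres of this kind would have intrinsically higher barriers than halides. It expected that charge would have to be pulled out of the ring and nitro group to form the new bond. The forecaster assumed the two partners would be fairly well bound to each other, and it reasoned that this would raise the barrier. It expected a barrier above that for a simple alkoxide. For the geometry, it reasoned that a weak nucleophile and a mildly downhill step would mean considerable stretching of the leaving bond. It expected the forming O8-C1 bond to be long compared with its length in the product.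

Now the calculated side. The neural network potential OrbMol v2 yielded the structures and energies. Numbers mean gas-phase electronic energy, measured from the two partners' complex, save where noted.

How high is the climb? The step has a barrier that comes to 16.2 kcal/mol. The blind forecast of 21.0 kcal/mol for the barrier came out 4.8 kcal/mol too high. One starting conformer underlies the barrier.

As for the angle at C1, the computed structure has O8-C1-Br3 at 163° at the saddle.

Bond orders come next. GFN2-xTB gave the Wiberg bond orders and the charges. The new bond shows a bond order of 0.25 for O8-C1 at the saddle, beside a bond order of 0.57 for C1-Br3. On the ring side, the computed structure has a bond order of 1.40 for C7-O8.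

On the charges, the substrate has given up charge at the saddle point, and the bromoethane has taken up charge at the transition state.

The leaving side has C1-Br3 of length 1.98 Å at the path's reactant end and C1-Br3 measuring 2.48 Å at the transition state. The guess of 2.40 Å for C1-Br3 turned out 0.08 Å too short.

The forming side has O8-C1 at 1.47 Å at the end of the path and O8-C1 measuring 2.07 Å at the saddle. The forecast of 1.97 Å for O8-C1 lay 0.10 Å too short. The potential imitates ωB97M-V with def2-TZVPD.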